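`C=[CH2:9].[H]/N=[C:8](\N)[N:5](N)O`

The bonds to be made are C8-H9 and N5-C9, and the bonds to be broken are C9-H9 and N5-C8, in the reaction `C=[CH2:9].[H]/N=[C:8](\N)[N:5](N)O>>[H]/N=[CH:8]\N.C=[CH:9][N:5](N)O`. The steps of one class all share one pattern of changing bonds between the same elements; in this step a carbon-hydrogen bond forms, a carbon-nitrogen bond forms, a carbon-hydrogen bond breaks and a carbon-nitrogen bond breaks; the members are steps that start from two molecules, taken from a public data set and computed anew. In the steps of one class the same bonds change and the same ones share an atom; the members have at most 9 non-hydrogen atoms. Ethene, `C=[CH2:9]`, supplies C9, which bears H9, one further hydrogen and a double bond to the methylene end of the molecule. The other reactant, `[H]/N=[C:8](\N)[N:5](N)O`, has C8 at its centre, and this carbon carries three nitrogens and no hydrogen: a doubly bonded imine nitrogen with one hydrogen on it, a singly bonded amino group, and N5. Beside its bond to C8, N5 bears an amino group and a hydroxyl group. H9 and N5 trade places between the two carbons: C9 gives up H9 and receives N5, and C8 gives up N5 and receives H9. At the saddle point, C8, H9, C9 and N5 form a ring of four atoms. The new C8-H9 bond stands in `[H]/N=[CH:8]\N`, where C8 now bears a hydrogen, the imine nitrogen and the amino group. The new N5-C9 bond stands in `C=[CH:9][N:5](N)O`, where C9 now bears N5 in place of H9. Both barriers are electronic energies in the gas phase, counted from the separated molecules, on geometries from B3LYP-D3(BJ)/def2-SVP. -6.1 kcal/mol: by so much this step's barrier moves from B3LYP/def2-SVP, 87.5 kcal/mol, to B3LYP-D3(BJ)/def2-SVP, 81.4 kcal/mol. Over 60 steps of the class, computed alike, that change has a median of -6.4 kcal/mol; its middle eight tenths run from -8.8 kcal/mol to -4.9 kcal/mol: this step lies inside that span. Take the barrier at B3LYP/def2-SVP of a next step computed alike and add the median of its class; the barrier at B3LYP-D3(BJ)/def2-SVP should lie within 2.4 kcal/mol of that: it held in eight of ten or more of these steps. Left as it stands, this step's 87.5 kcal/mol at B3LYP/def2-SVP lies 6.1 kcal/mol from its barrier at B3LYP-D3(BJ)/def2-SVP; the class's median added gives a sum of 81.1 kcal/mol, 0.3 kcal/mol away: within the allowance. This step is itself among the 60 steps counted.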